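Bonds to keep straight in `N#C[C:1]1=[C:4](C2CCC2)[C@@H:8]2O[C@H:7]1[CH:3]=[CH:2]2>>N#C[C:1]#[C:4]C1CCC1.o1[cH:8][cH:2][cH:3][cH:7]1`: C8-C4 and C7-C1 break, and no new pair of atoms gets bonded. C1 carries the cyano group, C4 carries the cyclobutyl group, and C1-C4 is the double bond between them. C8 and C7 are the two carbons bonded to the ring oxygen. C8 is also bonded to C2, C7 is also bonded to C3, and C2-C3 is the other double bond of the reactant. With C8-C4 and C7-C1 broken, the oxygen, C8, C2, C3 and C7 stand as a five-membered ring, the furan. As drawn, C8-C2 and C3-C7 each rises to a double bond there, and C2-C3 drops to a single bond. In the other product, C1-C4 is the triple bond of the alkyne, with the cyano and cyclobutyl groups on its two ends.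

The step drawn here, read from left to right, is a retro-Diels-Alder loss of an alkyne from a 7-oxanorbornadiene to a furan.

Open questions for this one saddle point: how high is the barrier, how far does that number differ from level to level, and what does the reaction energy come to at each level? The structures come from B3LYP-D3(BJ)/def2-SVP: the saddle point and the minima on both sides were optimised there, and each other level is a single point on those structures. Convention for these notes: the level is B3LYP-D3(BJ)/def2-SVP in the gas phase and the energies are given in electronic energy, unless something else is named; a barrier is counted from the reactant at its lowest located minimum.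

Shifts come first, one level at a time. From B3LYP-D3(BJ)/def2-SVP to B3LYP/6-31G(d)//B3LYP-D3(BJ)/def2-SVP the barrier, counted from the reactant at its lowest located minimum, moves by 0.7 kcal/mol, which counts as about the same; both barriers are in electronic energy in the gas phase. Same basis set as that single point, another functional: from B3LYP-D3(BJ)/def2-SVP to M06-2X/6-31G(d)//B3LYP-D3(BJ)/def2-SVP the barrier, counted from the reactant at its lowest located minimum, rises by 5.1 kcal/mol; both barriers are in electronic energy in the gas phase. The remaining single point uses the basis set of the optimisation: from B3LYP-D3(BJ)/def2-SVP to ωB97X-D/def2-SVP//B3LYP-D3(BJ)/def2-SVP the barrier, counted from the reactant at its lowest located minimum, rises by 8.0 kcal/mol; both barriers are in electronic energy in the gas phase.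

Now the barriers themselves. Keeping the structures of the saddle point and of the minima on both sides as B3LYP-D3(BJ)/def2-SVP gave them, the barrier in electronic energy above the reactant at its lowest located minimum in the gas phase is 31.5 kcal/mol at B3LYP-D3(BJ)/def2-SVP, 32.2 kcal/mol at B3LYP/6-31G(d), 36.6 kcal/mol at M06-2X/6-31G(d) and 39.5 kcal/mol at ωB97X-D/def2-SVP.

The other end of the step is the alkyne and the furan as separate molecules. Taking the levels in the same order, the step comes with a reaction energy between the separate, relaxed molecules of the two sides, in electronic energy at B3LYP-D3(BJ)/def2-SVP in the gas phase that comes to 11.6 kcal/mol. The next single point has a reaction energy between the separate, relaxed molecules of the two sides, in electronic energy at B3LYP/6-31G(d)//B3LYP-D3(BJ)/def2-SVP in the gas phase that comes to 5.6 kcal/mol. Then comes a reaction energy between the separate, relaxed molecules of the two sides, in electronic energy at M06-2X/6-31G(d)//B3LYP-D3(BJ)/def2-SVP in the gas phase that comes to 15.7 kcal/mol. The remaining entry is a reaction energy between the separate, relaxed molecules of the two sides, in electronic energy at ωB97X-D/def2-SVP//B3LYP-D3(BJ)/def2-SVP in the gas phase that comes to 17.5 kcal/mol.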